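`C[C:7](=[CH2:8])[CH-:6][N+:2]#[C:1]C1OCCO1>>C[C:7]1=[CH:6][N:2]=[C:1](C2OCCO2)[CH2:8]1`

`COC(=O)c1ccc([C:1]#[N+:2][CH-:6][C:7](C)=[CH2:8])cc1>>COC(=O)c1ccc([C:1]2=[N:2][CH:6]=[C:7](C)[CH2:8]2)cc1`

As drawn, from left to right, either reaction is a 1,5-electrocyclisation of a C-vinyl nitrile ylide.

Same in both reactions: the open chain running C1, N2, C6, C7, C8, with a methyl group on C7. On the left, C1 and N2 share a triple bond and N2 carries a formal plus charge. C6 is a CH carrying a formal minus charge, and C7 is double-bonded to C8, a terminal methylene. Each reactant is neutral overall, with its charges separated.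

The one new bond is C1-C8, joining the two ends of the chain. Nothing is drawn as breaking outright. In the same step C7-C8 drops to a single bond and C6-C7 rises to a double bond, while C1-N2, triple on the left, is drawn double on the right.

The formal charges are gone on the right. Each product is a neutral five-membered ring with one nitrogen in it. Inside that ring, C1 and N2 share a double bond, C6 and C7 share another, and C8 is a methylene linking C1 to C7.

The one thing changed is the group on C1, and it sits directly on an atom that gains a bond. In the 1,3-dioxolan-2-yl member the group is a saturated five-membered ring with two oxygens. Its carbon between those oxygens is the one bonded to C1. In the 4-(methoxycarbonyl)phenyl member the group is a benzene ring bearing a methyl ester. One ring carbon is bonded to C1, and the ester stands at the para position of that ring.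

Either member's barrier starts from the reactant at its lowest located minimum; every barrier below is an electronic energy in the gas phase; one set of geometries, from B3LYP-D3(BJ)/def2-SVP, serves both levels; at 1.0 kcal/mol or less a gap counts as too close to call.

For the 1,3-dioxolan-2-yl member the barrier at B3LYP-D3(BJ)/def2-SVP is 15.2 kcal/mol, for the 4-(methoxycarbonyl)phenyl member it is 12.6 kcal/mol; the 4-(methoxycarbonyl)phenyl member's is the lower by 2.6 kcal/mol.

At B3LYP-D3(BJ)/def2-TZVP the calculation gives 15.2 kcal/mol for the 1,3-dioxolan-2-yl member and 12.2 kcal/mol for the 4-(methoxycarbonyl)phenyl member; between the two lies a gap of 3.0 kcal/mol, the 4-(methoxycarbonyl)phenyl member being the lower.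

Between B3LYP-D3(BJ)/def2-SVP and B3LYP-D3(BJ)/def2-TZVP the two barriers move by 0.0 kcal/mol (the 1,3-dioxolan-2-yl member) and -0.4 kcal/mol (the 4-(methoxycarbonyl)phenyl member); taken as the 4-(methoxycarbonyl)phenyl member's barrier less the 1,3-dioxolan-2-yl member's, the gap is -2.6 kcal/mol at B3LYP-D3(BJ)/def2-SVP and -3.0 kcal/mol at B3LYP-D3(BJ)/def2-TZVP, a move of 0.4 kcal/mol.

With 112 pairs of 98 reactions of this class counted, 0.5 kcal/mol is the median size of a barrier's move and 0.2 kcal/mol that of a gap's; eight of ten gaps move by 0.5 kcal/mol or less; of the 57 pairs whose gap is called at B3LYP-D3(BJ)/def2-SVP, the order is kept at B3LYP-D3(BJ)/def2-TZVP by 51, turned round by none and too close to call for 6; this pair is among those counted.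

Where a further pair of the class comes in, take the gap at B3LYP-D3(BJ)/def2-SVP as the estimate of the gap at B3LYP-D3(BJ)/def2-TZVP, usually to within 0.5 kcal/mol; against a gap's 0.2 kcal/mol, a barrier's own median move is 0.5 kcal/mol: twice as much or more; what is counted is how the change of level carries through a pair, not the error of either level.

This pair's gap moves by 0.4 kcal/mol, within the 0.5 kcal/mol that eight of ten keep; the 4-(methoxycarbonyl)phenyl member has the lower barrier at B3LYP-D3(BJ)/def2-SVP and at B3LYP-D3(BJ)/def2-TZVP alike: the order holds.

How often such an estimate holds was counted on some computed cases of the class; for further cases it may hold less often.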